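`c1ccc([C:8]2=[CH:9][C@H:6]3[CH:10]=[CH:4][C@@H:1]2[CH2:2][CH2:11]3)nc1`

The pyridine ring, joined through the carbon next to its nitrogen, sits on C8, and C8 is bonded directly to C1, one of the two bridgehead carbons at which a bond breaks: `c1ccc([C:8]2=[CH:9][C@H:6]3[CH:10]=[CH:4][C@@H:1]2[CH2:2][CH2:11]3)nc1>>c1ccc(-[c:8]2[cH:1][cH:4][cH:10][cH:6][cH:9]2)nc1.[CH2:2]=[CH2:11]`. As drawn, from left to right, this step is a retro-Diels-Alder loss of an alkene from a bicyclooctadiene to an arene.

The left side is one molecule, `c1ccc([C:8]2=[CH:9][C@H:6]3[CH:10]=[CH:4][C@@H:1]2[CH2:2][CH2:11]3)nc1`, with C1 and C6 as its bridgeheads, each carrying one hydrogen. Three bridges of two carbons link them. In the first, C9-C8 is a double bond, with the pyridine ring on C8 and a hydrogen on C9, and C9 is attached to C6. In the second, C4-C10 is a double bond with one hydrogen on each carbon. The third is a pair of methylene groups, C2 on C1 and C11 on C6. The right side is two molecules: phenylpyridine, `c1ccc(-[c:8]2[cH:1][cH:4][cH:10][cH:6][cH:9]2)nc1`, and ethene, `[CH2:2]=[CH2:11]`. Two bonds break, C1-C2 and C6-C11, and no new bond joins atoms that were apart. In ethene, C11-C2 rises to a double bond. C1-C4, C1-C8, C10-C6 and C6-C9 gain double-bond character as bonds of the benzene ring, and the drawn double bonds C4-C10 and C9-C8 become bonds of that same ring.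

Reaction energies are differences between the separate, relaxed molecules of the two sides; the geometries come from B3LYP-D3(BJ)/def2-SVP and stay the same at both levels; electronic energies in the gas phase are used throughout. The reaction energy of this step is -1.2 kcal/mol at B3LYP-D3(BJ)/def2-SVP, 2.5 kcal/mol at ωB97M-V/def2-TZVP; that is a shift of +3.7 kcal/mol; the two levels give the reaction energy opposite signs. Within the class, over 174 counted steps, the same change of level shifts the reaction energy by +3.6 kcal/mol in the median, by +2.5 kcal/mol to +5.3 kcal/mol in eight of ten; this step is among those counted and lies inside that span. As to a further step of the class, the estimate of the reaction energy at ωB97M-V/def2-TZVP is the value at B3LYP-D3(BJ)/def2-SVP plus 3.6 kcal/mol, with a margin of 1.7 kcal/mol, that span's farthest reach from its median; the margin is on the shift between the two levels alone, not on how accurate either level is. Applied to this step, the rule turns -1.2 kcal/mol into 2.4 kcal/mol (plus 3.6 kcal/mol); at ωB97M-V/def2-TZVP the calculation gives 2.5 kcal/mol, a gap of 0.1 kcal/mol, inside the margin; without the median shift the two values lie 3.7 kcal/mol apart.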